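`CC[C:1]#[CH:7].C1CO[BH:5]O1`

An ethyl group sits on C1 of the alkyne `CC[C:1]#[CH:7]`, and C7, the other carbon of the triple bond, carries one hydrogen and no other substituent. The borane `C1CO[BH:5]O1` is a five-membered ring. B5 is bonded to both ring oxygens, these two oxygens are linked through a chain of two methylene carbons, and H5 is the one atom on B5 outside the ring. The reaction as drawn is `CC[C:1]#[CH:7].C1CO[BH:5]O1>>CC[C:1](=[CH2:7])[B:5]1OCCO1`. The step drawn here, read from left to right, is a hydroboration of an alkyne by a free monomeric borane, boron and hydrogen adding to one side over four centres.

Three drawn bonds are at stake: C1-B5 forms, C7-H5 forms and B5-H5 breaks, so H5 passes from boron to carbon. C1-C7 is triple on the left of the arrow and double on the right. On the left, boron has three neighbours, two oxygens and H5; on the right it again has three, two oxygens and C1. C1 keeps the ethyl group and C7 and acquires B5 as a third neighbour, while C7 ends as a methylene end of the double bond, with the former H5 as its second hydrogen. The bonds named here join the four atoms C1, C7, B5 and H5. Two things stay open from the drawing alone: the place of the transition state and its height.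

The setting, unless another is named: electronic energy, B3LYP-D3(BJ)/def2-SVP, the gas phase, with a barrier measured from the complex of the two partners. The bond orders are of Wiberg's kind, in the IAO basis and the charges are IAO charges. Attention goes to C1, B5 and H5: 27% into the stretch of the path in which the bonds change, the electronic energy at B3LYP-D3(BJ)/def2-SVP in the gas phase stands at 27.6 kcal/mol above the complex of the two partners; C1-B5 is 2.13 Å long (bond order 0.23), C7-H5 is 2.18 Å long (0.01), B5-H5 is 1.22 Å long (0.89). The path has a single stage.

Where on this stretch does the transition state lie? 55% of the stretch of the path in which the bonds change lies before the transition state. How far has it come by bond order? The three forming and breaking bonds have made 36% of their change in bond order at the transition state, on average: by that measure (under 40% early, over 60% late) it is early; where it lies on the way, in per cent of the stretch, is another measure. How high does it stand? The calculation gives a 37.3 kcal/mol barrier above the complex of the two partners, in electronic energy at B3LYP-D3(BJ)/def2-SVP in the gas phase, and beside it stands a 38.5 kcal/mol barrier above the complex of the two partners, in electronic energy at ωB97M-V/def2-TZVP//B3LYP-D3(BJ)/def2-SVP in the gas phase. What do C1-B5, C7-H5 and B5-H5 look like at the top of the climb? 55% into the stretch of the path in which the bonds change, the electronic energy at B3LYP-D3(BJ)/def2-SVP in the gas phase stands at 37.3 kcal/mol above the complex of the two partners; C1-B5 is 1.74 Å long (bond order 0.54), C7-H5 is 1.66 Å long (0.19), B5-H5 is 1.28 Å long (0.63).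

From the top of the climb onward, the atom to follow is H5. Its neighbours on the two sides of the arrow are B5 and C7, and these are the bonds to read at the next point: 96% into that stretch the energy stands at -3.5 kcal/mol; C1-B5 is 1.50 Å long (bond order 0.91), C7-H5 is 1.11 Å long (0.90), B5-H5 is 1.98 Å long (0.04). From the point at 96% of that stretch the energy has 40.7 kcal/mol yet to fall to the minimum at the product end of the path. The calculation finds a -44.2 kcal/mol reaction energy between the minima at the two ends of the path, in electronic energy at B3LYP-D3(BJ)/def2-SVP in the gas phase.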